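Question: for the rearrangement of `Clc1ccc([C:1]([O:2][CH2:5][CH:8]=[CH2:7])=[CH2:3])cc1` into `Clc1ccc([C:1](=[O:2])[CH2:3][CH2:7][CH:8]=[CH2:5])cc1` through a boat-shaped transition state, how high is the barrier, how long are the two changing bonds at the saddle point, and where between the two ends does the saddle point lie?

The forecaster could see the two drawn structures, the list of bonds that change, the boat shape of the ring and the method that was to be applied. It could see no energy, no length and no bond order. What the structures show is this. C1 carries the chlorophenyl ring, the methylene end C3 and the oxygen O2. O2 is tied to C5, which belongs to the allyl chain running on through C8 to C7. In the product C3-C7 is a new bond and O2-C5 is lost. C1-O2 rises to a double bond and C5-C8 rises to a double bond. C3-C1 drops to a single bond, and C8-C7 drops to a single bond. The reacting atoms C1, O2, C5, C8, C7 and C3 form a ring of six atoms.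

On the barrier, the forecaster reasoned that the aryl group on C1 would conjugate with the carbonyl group as it develops. It reasoned that the same group would steady a positive charge building on C1 as the carbon-oxygen bond loosens, so that the climb should come down somewhat against an unsubstituted case. The chlorine atom was thought to be too remote to change this. The forecaster argued that the boat would force the two allyl-like parts to eclipse and would bring the oxygen close to the allyl terminus, so the boat should lie above the chair. From these two opposing effects the forecaster inferred its value for the barrier.

On the geometry, the forecaster pictured a breaking carbon-oxygen bond that would be stretched beyond a single bond yet still intact, and it pictured a forming carbon-carbon bond that would still be long. It reasoned that the boat ring would be a little more open than the chair ring. The forecaster judged breaking and making to be roughly balanced, so it expected a central transition state.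

Now the calculation, beginning with the geometry. The new carbon-carbon contact appears in the optimised saddle point as C3-C7 at 2.39 Å at the transition state, and it ends as C3-C7 at 1.54 Å at the product end of the path. For this distance, the blind forecast of 2.30 Å for C3-C7 at the transition state was 0.09 Å too short, which counts as a hit. The bond to oxygen starts as O2-C5 at 1.42 Å at the reactant end of the path and stands in the saddle point as O2-C5 at 1.93 Å at the transition state. The forecast of 1.95 Å for O2-C5 was 0.02 Å too long, which counts as a hit.

An energy needs its convention: the level is ωB97M-V/def2-TZVP//B3LYP-D3(BJ)/def2-SVP in the gas phase and the energies are given in free energy (harmonic, 1 M), unless something else is named; a barrier is counted from the reactant at its lowest located minimum. The climb to the boat saddle point comes out as a barrier of 33.6 kcal/mol in free energy (harmonic, 1 M) above the reactant at its lowest located minimum at ωB97M-V/def2-TZVP//B3LYP-D3(BJ)/def2-SVP in the gas phase. Set against that number, the blind forecast of 33.0 kcal/mol for the barrier in free energy (harmonic, 1 M) above the reactant at its lowest located minimum at ωB97M-V/def2-TZVP//B3LYP-D3(BJ)/def2-SVP in the gas phase was 0.6 kcal/mol too low, which counts as a hit.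

There remains the place of the saddle point between the two ends, which is read from bond orders; the bond orders are of Wiberg's kind, in the IAO basis and the charges are IAO charges, at B3LYP-D3(BJ)/def2-SVP. In these terms C3-C7 has made 30% of its change in bond order at the transition state, and O2-C5 has made 55% of its change in bond order. By this measure breaking runs ahead of making, so the two are less balanced than the forecaster had judged. Further, on average the two forming and breaking bonds stand at 42% of their change in bond order. As to position, the blind forecast that the transition state would be central holds: the transition state is central.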